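Two carbonyl groups sit side by side in the five-membered ring of the reactant, and a furan ring sits on the ring carbon next to the ring oxygen: `c1coc([C:2]2=[CH:10][C:3](=[O:1])[C:4](=[O:6])[O:7]2)c1>>c1coc([C:2]([CH:10]=[C:3]=[O:1])=[O:7])c1.[C-:4]#[O+:6]`. As drawn, from left to right, this step is a loss of carbon monoxide from a furan-2,3-dione to an alpha-oxoketene. In `c1coc([C:2]2=[CH:10][C:3](=[O:1])[C:4](=[O:6])[O:7]2)c1` the five-membered ring consists of C2, C10, C3, C4 and O7. C2 bears the furan ring, is bonded to the ring oxygen O7, and carries a double bond to C10, which bears one hydrogen. C3 is a ketone carbon with O1 as its oxygen, and it stands between C10 and C4. C4 is the carbonyl carbon of a cyclic ester: it bears O6 and is bonded to both O7 and C3. Two bonds break, and both end at C4: O7-C4 and C4-C3. The ring opens at these two bonds. C4 departs with O6 as carbon monoxide, `[C-:4]#[O+:6]`, in which C4-O6 rises to a triple bond, drawn with a negative formal charge on C4 and a positive one on O6. The other product, `c1coc([C:2]([CH:10]=[C:3]=[O:1])=[O:7])c1`, is an open chain that holds the remaining ring atoms. In it, O7-C2 rises to a double bond, which makes C2 a ketone carbon bearing the furan ring. C10-C2 drops to a single bond, and C3-C10 rises to a double bond. C10 keeps its hydrogen, and C3 now bears double bonds to both C10 and O1, the ketene unit. O1-C3 is drawn as a double bond on both sides of the reaction. The geometries come from B3LYP-D3(BJ)/def2-SVP; the barriers, electronic energies in the gas phase, count from the reactant at its lowest located minimum. From B3LYP/def2-SVP to B3LYP-D3(BJ)/def2-SVP this step's barrier goes from 27.5 kcal/mol to 27.3 kcal/mol: by -0.2 kcal/mol. The 219 steps of its class computed alike show -0.5 kcal/mol in the median for that change, eight of ten between -1.0 kcal/mol and -0.2 kcal/mol: this step lies at the upper edge of that span. The class's median move, -0.5 kcal/mol, is small: what counts on a next step of this class computed alike is the allowance: the barrier at B3LYP/def2-SVP with the median added came within 0.5 kcal/mol of the barrier at B3LYP-D3(BJ)/def2-SVP in eight of ten or more of these steps. For this step the sum is 27.0 kcal/mol and the barrier at B3LYP-D3(BJ)/def2-SVP 27.3 kcal/mol: 0.3 kcal/mol apart, within the allowance.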